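In `CC[C:2]#[N+:9][O-:5].CC[C:8]#[C:7]C>>CC[c:2]1[n:9][o:5][c:8](CC)[c:7]1C`, an ethyl group sits on C2 of the left-hand molecule, and a methyl group on C7 and an ethyl group on C8 of the right-hand one. The step drawn here, read from left to right, is a 1,3-dipolar cycloaddition of a nitrile oxide to an alkyne. In the nitrile oxide, `CC[C:2]#[N+:9][O-:5]`, N9 carries a formal positive charge and O5 a formal negative charge, and neither atom bears a substituent. The alkyne, `C[C:7]#[C:8]CC`, is a neutral molecule with different groups on its two ends, and the drawing gives each end its own partner. Two bonds form: C2-C7 joins the carbon of the nitrile oxide to the methyl-bearing end of the alkyne, and O5-C8 joins the oxygen to the ethyl-bearing end. As drawn, no bond is gone. C2-N9 and C7-C8, each drawn triple on the left, are drawn double on the right when the ring is written with alternating bonds. The product, `CC[c:2]1[n:9][o:5][c:8](CC)[c:7]1C`, is one neutral molecule, an isoxazole, whose ring of five atoms runs C2, N9, O5, C8, C7. The formal charges on N9 and O5 are absent from it. Each of the three ring carbons bears a carbon substituent, and the ring nitrogen and oxygen bear none.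

The class is one in which two molecules become one; a reaction energy here is the product side's energy less the reactant side's, taken between the separate, relaxed molecules of the two sides; the level is B3LYP-D3(BJ)/def2-SVP in the gas phase, for geometries and harmonic frequencies too; free energies are for ideal gases at 298.15 K, each species at 1 atm. In electronic energy the reaction energy is -79.5 kcal/mol, in free energy -60.9 kcal/mol: this step's correction comes to +18.6 kcal/mol. The entropy term alone comes to +15.5 kcal/mol: the product is one molecule where two moved and turned freely, and that motion is now vibration; the rest of the correction, +3.1 kcal/mol, is zero-point energy and thermal enthalpy. Taking every class together, over 22,021 computed steps in which two molecules become one, none larger than 28 non-hydrogen atoms, the corrections centre on a median of +18.1 kcal/mol, with four in five between +16.1 kcal/mol and +19.7 kcal/mol; a step of an unknown class can go by this: add 18.1 kcal/mol to its electronic reaction energy, give or take 2.0 kcal/mol. That count is mostly of cycloadditions, though, and a whole class of any kind can lie outside its margin, often at about 15 kcal/mol. The 231 steps counted for this class have their median correction at +18.6 kcal/mol, and four in five of the corrections lie between +17.1 kcal/mol and +20.4 kcal/mol; this step's own correction lies inside that range. The class's rule gives a further step's reaction energy in free energy as its electronic reaction energy plus 18.6 kcal/mol, give or take 1.8 kcal/mol (how far that range reaches from its median); the two margins come from how far the corrections scatter; the error of the level itself is in neither. For this step the count of molecules alone leads to -61.4 kcal/mol, the calculation to -60.9 kcal/mol: a gap of 0.5 kcal/mol, inside the count's margin of 2.0 kcal/mol. With the class's median, -79.5 kcal/mol plus 18.6 kcal/mol, the estimate for this step, -60.9 kcal/mol, meets the computed value to the tenth; here the class's rule comes nearer.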